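`CCC/[C:1](C)=[S+:5]/[O-:9].CC(C)[C:6]#[CH:4]>>CCC[C@@:1]1(C)[S:5][O:9][CH:4]=[C:6]1C(C)C`

`CCC/[C:1](C)=[S+:5]/[O-:9].c1ccc([C:6]#[CH:4])nc1>>CCC[C@:1]1(C)[S:5][O:9][CH:4]=[C:6]1c1ccccn1`

One class holds both reactions shown: taken from left to right as drawn, either one is a 1,3-dipolar cycloaddition of a sulfine (a thiocarbonyl oxide) to an alkyne.

The isopropyl member and the 2-pyridyl member share one left-hand partner, the sulfine `CCC/[C:1](C)=[S+:5]/[O-:9]`: C1 carries a methyl and a propyl group and is doubly bonded to S5, and S5 carries O9, with a positive formal charge on S5 and a negative one on O9. Beside it stands a terminal alkyne, with C4 bearing hydrogen and C6 bearing the varied group: `[CH:4]#[C:6]C(C)C` in the isopropyl member, `[CH:4]#[C:6]c1ccccn1` in the 2-pyridyl member. On the right-hand side of each reaction stands one neutral molecule, `CCC[C@@:1]1(C)[S:5][O:9][CH:4]=[C:6]1C(C)C` and `CCC[C@:1]1(C)[S:5][O:9][CH:4]=[C:6]1c1ccccn1` respectively, built around a ring of five atoms: C1, S5, O9, C4 and C6. Two bonds form in both reactions: C1-C6 joins the sulfine carbon to the alkyne carbon that bears the group, and O9-C4 joins the oxygen to the terminal alkyne carbon. The double bond C1-S5 drops to a single bond, and the triple bond C6-C4 stands as a double bond on the right-hand side; the formal charges on S5 and O9 are gone. The one group that is changed is the substituent on C6: an isopropyl group, attached through its central carbon, or a 2-pyridyl group, attached through the ring carbon next to the ring nitrogen. On the left-hand side it sits on an alkyne carbon, on the right-hand side on a ring carbon of the new double bond, and on both sides directly on C6, an atom whose bonds change.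

Only the level changes; the reaction energies stay electronic and in the gas phase; reactants and products keep the structures optimised at B3LYP-D3(BJ)/def2-SVP, at whichever level their energy is computed; a reaction energy is, for both members, the difference between the separate, relaxed molecules of the two sides, left-hand side subtracted from right-hand side; reaction energies are ranked with their signs, the more negative being the lower, and not ranked at 1.0 kcal/mol or less apart.

At B3LYP/def2-SVP, -46.9 kcal/mol is computed as the reaction energy of the isopropyl member, -54.0 kcal/mol as that of the 2-pyridyl member; the two differ by 7.1 kcal/mol, with the 2-pyridyl member the lower.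

The isopropyl member has a reaction energy of -56.7 kcal/mol at B3LYP-D3(BJ)/def2-SVP, the 2-pyridyl member one of -63.8 kcal/mol: the 2-pyridyl member is lower in reaction energy by 7.1 kcal/mol.

On paper, the 2-pyridyl member's reaction forwards and the isopropyl member's backwards add up to an exchange, whose energy is the 2-pyridyl member's reaction energy less the isopropyl member's.

From B3LYP/def2-SVP to B3LYP-D3(BJ)/def2-SVP, -9.8 kcal/mol is the shift of the isopropyl member's reaction energy and -9.8 kcal/mol that of the 2-pyridyl member's; the difference is -7.1 kcal/mol both times: unchanged to the tenth.

Within the class (617 counted pairs from 500 reactions), by size, reaction energies shift by 8.3 kcal/mol in the median and differences change by 0.7 kcal/mol; eight in ten differences change by no more than 1.3 kcal/mol; of 467 pairs with a lower member at B3LYP/def2-SVP, that member is still the lower at B3LYP-D3(BJ)/def2-SVP in 425, the other one in 1, and the call is too close in 41; this pair was itself counted for the class.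

For a pair of the class that was not counted, take the difference as it stands at B3LYP/def2-SVP and use that value at B3LYP-D3(BJ)/def2-SVP: eight pairs out of ten stay within 1.3 kcal/mol; of the 467 ranked pairs the ranking survives in 425; single reaction energies are shifted at least twice as much, 8.3 kcal/mol against 0.7 kcal/mol in the median; agreement between the two settings is counted; the accuracy of either level is a separate matter.

The rule holds exactly here: the difference is the same to the tenth at both settings; the 2-pyridyl member stays the lower member, at B3LYP/def2-SVP and at B3LYP-D3(BJ)/def2-SVP.

How often such an estimate holds was counted on some computed cases of the class; for further cases it may hold less often.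

A basis as small as def2-SVP describes oxidised sulfur poorly. B3LYP-D3(BJ)/def2-SVP puts the reaction energies too low: on the same geometries ωB97M-V/def2-TZVP gives -45.3 kcal/mol for the isopropyl member and -50.8 kcal/mol for the 2-pyridyl member.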